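`COC(=O)[C@@H]1[C@@H]([N+](=O)[O-])[C@@H:7]2[N:5]=[N:4][C@H:3]1[CH:6]=[N:8]2`

Bonds to break: C3-N4 and N5-C7, in `COC(=O)[C@@H]1[C@@H]([N+](=O)[O-])[C@@H:7]2[N:5]=[N:4][C@H:3]1[CH:6]=[N:8]2>>COC(=O)[C@@H]1[C@@H]([N+](=O)[O-])[CH:7]=[N:8][CH:6]=[CH:3]1.[N:4]#[N:5]`. As drawn, from left to right, this step is a retro-Diels-Alder loss of dinitrogen from the bicyclic adduct of an azine and an alkene.

The reactant is a cage of three six-membered rings that share two bridgehead carbons, C3 and C7. Each bridgehead carries one hydrogen, and three two-atom bridges run between them. One bridge is N4-N5, drawn as a nitrogen-nitrogen double bond, with N4 on C3 and N5 on C7. The second is C6 and N8, drawn as a carbon-nitrogen double bond, with C6 on C3 and N8 on C7; C6 carries a hydrogen and N8 carries none. The third is a saturated pair of carbons: the one on C3 bears the methyl ester group and a hydrogen, the one on C7 bears the nitro group and a hydrogen. Neither group stands on a reacting atom itself; each sits one atom away from C3 or C7.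

Cutting C3-N4 and N5-C7 releases the whole N4-N5 bridge as dinitrogen, and N4-N5 rises to a triple bond. No new bond joins atoms that were apart: every other change is a change of order between atoms already bonded. What remains is one six-membered ring with N8 as its only ring nitrogen. In it C3-C6 rises to a double bond, C7-N8 rises to a double bond, and N8-C6 drops to a single bond. C3 is now an alkene carbon and C7 an imine carbon, each with one hydrogen.

On geometries from B3LYP-D3(BJ)/def2-SVP throughout: electronic energies in the gas phase, with barriers from the reactant at its lowest located minimum. The barrier of this step: 6.8 kcal/mol at B3LYP-D3(BJ)/def2-SVP; 10.2 kcal/mol at ωB97M-V/def2-TZVP; the move, +3.4 kcal/mol. Of its class 376 steps are computed alike: for them that move has a median of +3.3 kcal/mol, and eight of ten lie between +2.8 kcal/mol and +3.8 kcal/mol: this step lies inside that span. Take the barrier at B3LYP-D3(BJ)/def2-SVP of a next step computed alike and add the median of its class; the barrier at ωB97M-V/def2-TZVP should lie within 0.5 kcal/mol of that: the sum lay that near in eight of ten or more of the steps counted. If nothing is added, this step's barrier at B3LYP-D3(BJ)/def2-SVP is 3.4 kcal/mol off the one at ωB97M-V/def2-TZVP; the sum with the median, 10.1 kcal/mol, is 0.1 kcal/mol off, within the allowance. This step is not among the 376 steps counted.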